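Bonds to make in `Cl[C:9]([CH:8]=[CH2:7])=[CH2:4].CO[C:5]1=[CH:6]CCC1=O>>CO[C@@:5]12C(=O)CC[C@@H:6]1[CH2:4][C:9](Cl)=[CH:8][CH2:7]2`: C7-C5 and C4-C6. Bonds to give up: one of the two in each of the double bonds C7-C8, C9-C4 and C5-C6. The step drawn here, read from left to right, is a Diels-Alder reaction.

On the left, `[CH2:7]=[CH:8][C:9](=[CH2:4])Cl` is the diene, an open chain of four carbons running C4, C9, C8, C7, with a chlorine on the inner carbon C9 and one hydrogen on the inner carbon C8. C4 and C7 are its two methylene ends. The dienophile `CO[C:5]1=[CH:6]CCC1=O` is a five-membered ring ketone with C5 and C6 as its alkene carbons. C5 bears a methoxy group and is joined to the carbonyl carbon; C6 bears one hydrogen and is joined to a ring methylene. On the right, `CO[C@:5]12[CH2:7][CH:8]=[C:9](Cl)[CH2:4][C@H:6]1CCC2=O` is one molecule with two fused rings: the five-membered ring and a new six-membered ring of C4, C9, C8, C7, C5 and C6, the two rings sharing C5-C6. C8-C9 rises to a double bond, and the chlorine on C9 now sits on that alkene. The product is drawn with a defined configuration at C5 and C6.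

Each reaction energy is taken between the separate, relaxed molecules of the two sides; electronic energies in the gas phase are used throughout; the two levels differ in how the energy is computed, not in the structures: the geometries are those of B3LYP-D3(BJ)/def2-SVP. The reaction energy of this step is -37.7 kcal/mol at M06-2X/def2-TZVP, -40.6 kcal/mol at ωB97M-V/def2-TZVP: the reaction energy shifts by -2.9 kcal/mol. Within the class, over 4,069 counted steps, the median shift is -2.7 kcal/mol and eight of ten fall between -4.1 kcal/mol and -1.8 kcal/mol; this step, one of those counted, lies inside that span. For a further step in this class, the class's rule gives that step's reaction energy at ωB97M-V/def2-TZVP as the one at M06-2X/def2-TZVP less 2.7 kcal/mol, give or take 1.4 kcal/mol (how far that span reaches from its median); what the margin covers is the shift's spread among the counted steps, not the error of either level. This step by the rule: -37.7 kcal/mol less 2.7 kcal/mol comes to -40.4 kcal/mol; the value computed at ωB97M-V/def2-TZVP is -40.6 kcal/mol, 0.2 kcal/mol away, inside the margin.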